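`COC[N+:3]([BH-:6](C)C)=[C:4](C)C>>COC[N:3]([B:6](C)C)[CH:4](C)C`

`C[BH-:6](C)[N+:3](C(F)F)=[C:4](C)C>>C[B:6](C)[N:3](C(F)F)[CH:4](C)C`

Taken from left to right as drawn, the one reaction is a hydride shift from boron to carbon in the Lewis adduct of a borane and an imine and so is the other.

In the methoxymethyl member and the difluoromethyl member alike, the left-hand side is one molecule with the same core: B6, with a formal negative charge, carries two methyl groups and H6 and is bonded to N3, which has a formal positive charge and a double bond to C4, and C4 carries two methyl groups. The right-hand side of each is again one molecule, now without formal charges. H6-C4 is the new bond on that side, and B6-H6 is gone from it. C4-N3 drops to a single bond. B6 has three bonds there, and the isopropyl group on N3 contains C4 and H6. The one group that is changed stands on N3. In the methoxymethyl member, a methylene carbon joins N3 to the methoxy oxygen; in the difluoromethyl member, the carbon bonded to N3 bears two fluorine atoms and one hydrogen. On both sides of each reaction, this group sits on N3, an atom whose bonds change, and its carbon stands two bonds from B6 and two bonds from C4.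

A difference of 1.0 kcal/mol or less is too close to call; above that, the lower reaction energy is the more negative or less positive one; at neither level is a structure relaxed again: reactants and products stand as optimised at B3LYP-D3(BJ)/def2-SVP; what is compared throughout is the electronic reaction energy in the gas phase; for both members the reaction energy is taken between the reactant and the product, each at its lowest located minimum, right-hand side less left-hand side.

The methoxymethyl member's reaction energy at B3LYP-D3(BJ)/def2-SVP amounts to -31.7 kcal/mol, the difluoromethyl member's to -36.3 kcal/mol, so that the difluoromethyl member lies 4.6 kcal/mol lower.

At ωB97M-V/def2-TZVP the reaction energy of the methoxymethyl member is -32.1 kcal/mol and that of the difluoromethyl member -36.4 kcal/mol; the difference comes to 4.3 kcal/mol, and the lower value belongs to the difluoromethyl member.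

On paper, the difluoromethyl member's reaction forwards and the methoxymethyl member's backwards add up to an exchange, whose energy is the difluoromethyl member's reaction energy less the methoxymethyl member's.

The shifts from B3LYP-D3(BJ)/def2-SVP to ωB97M-V/def2-TZVP are -0.4 kcal/mol (the methoxymethyl member) and -0.1 kcal/mol (the difluoromethyl member); that takes the difference from -4.6 kcal/mol to -4.3 kcal/mol: a change of 0.3 kcal/mol.

The count for this class covers 115 pairs built from 80 reactions: by size, reaction energies shift by 0.3 kcal/mol in the median and differences change by 0.3 kcal/mol; eight in ten differences change by no more than 0.6 kcal/mol; for the 79 pairs that can be ranked at B3LYP-D3(BJ)/def2-SVP, the ranking at ωB97M-V/def2-TZVP is the same in 74, reversed in none and too close to call in 5; this pair is part of that count.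

Given a further pair from this class, no correction is applied: the difference at B3LYP-D3(BJ)/def2-SVP is taken over at ωB97M-V/def2-TZVP, and eight times out of ten that misses by 0.6 kcal/mol or less; the lower member stays the lower in 74 of 79 pairs that can be ranked; in this class one reaction energy alone shifts no more than a difference changes: 0.3 kcal/mol against 0.3 kcal/mol in the median; what is measured is the change of level, not the error of either level.

Carried over unchanged, this pair's difference would be off by 0.3 kcal/mol, within the 0.6 kcal/mol allowed; at B3LYP-D3(BJ)/def2-SVP as at ωB97M-V/def2-TZVP, the lower reaction energy belongs to the difluoromethyl member.

How often such an estimate holds was counted on some computed cases of the class; for further cases it may hold less often.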